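Start with what the drawing itself can vouch for: `C/[C:9](C1OCCO1)=[S+:6]\[O-:4].COC(=O)[CH:3]=[CH2:1]>>COC(=O)[C@@H:3]1[C@@:9](C)(C2OCCO2)[S:6][O:4][CH2:1]1`. On the left, C9 carries a methyl group and a five-membered ring with two oxygens in it, and C9 is double-bonded to S6. S6 holds O4, with a formal positive charge on S6 and a formal negative charge on O4. In the alkene, C3 carries the ester group and C1 is a methylene end.

As drawn, from left to right, this step is a 1,3-dipolar cycloaddition of a sulfine (a thiocarbonyl oxide) to an alkene.

What does the drawing commit us to? C9-C3 and O4-C1 are the new bonds, so a five-membered ring closes through C9, S6, O4, C1 and C3. C9-S6 drops to a single bond, and C3-C1 drops to a single bond. The drawing says which atoms end up joined, and it says nothing about energy.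

How high is the barrier, then? A figure means little until its terms are named, so name them. The level is ωB97M-V/def2-TZVP//B3LYP-D3(BJ)/def2-SVP in the gas phase and the energies are given in electronic energy, unless something else is named; a barrier is counted from the separated molecules. On those terms, the calculation gives the step a barrier of 20.7 kcal/mol in electronic energy above the separated molecules at ωB97M-V/def2-TZVP//B3LYP-D3(BJ)/def2-SVP in the gas phase.

Is that the barrier, or one barrier among several? Hold the structures still, change the method, and look at the number again. Keeping the structures of the saddle point and of the minima on both sides as B3LYP-D3(BJ)/def2-SVP gave them, the barrier in electronic energy above the separated molecules in the gas phase is 8.8 kcal/mol at B3LYP-D3(BJ)/def2-SVP, 20.3 kcal/mol at B3LYP/6-31G(d), 9.4 kcal/mol at B3LYP-D3(BJ)/6-31G(d), 18.0 kcal/mol at ωB97X-D/6-311+G(d,p) and 20.7 kcal/mol at ωB97M-V/def2-TZVP.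

How far does each figure sit from the level that supplied the geometries? Going from B3LYP-D3(BJ)/def2-SVP to B3LYP/6-31G(d)//B3LYP-D3(BJ)/def2-SVP, in electronic energy in the gas phase, raises the barrier, counted from the separated molecules, by 11.6 kcal/mol. Next, going from B3LYP-D3(BJ)/def2-SVP to B3LYP-D3(BJ)/6-31G(d)//B3LYP-D3(BJ)/def2-SVP, in electronic energy in the gas phase, moves the barrier, counted from the separated molecules, by 0.6 kcal/mol, which counts as about the same. Then, going from B3LYP-D3(BJ)/def2-SVP to ωB97X-D/6-311+G(d,p)//B3LYP-D3(BJ)/def2-SVP, in electronic energy in the gas phase, raises the barrier, counted from the separated molecules, by 9.2 kcal/mol.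

One question remains: where does the step lead, once the new ring has closed? The step shows a reaction energy in electronic energy between the minima at the two ends of the path at ωB97M-V/def2-TZVP//B3LYP-D3(BJ)/def2-SVP in the gas phase that comes to -25.2 kcal/mol. It also shows a reaction energy in electronic energy between the minima at the two ends of the path at B3LYP-D3(BJ)/def2-SVP in the gas phase that comes to -29.5 kcal/mol. The path computed for this step runs through the exo saddle point.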